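What happens to the bonds in the step `C[Si](C)(C)Cc1cn[c:9]([N:4]=[N+:3]=[N-:6])[n:5]c1>>C[Si](C)(C)Cc1cn[c:9]2[n:4][n:3][n:6][n:5]2c1`, beginning with N5-N6, and what barrier does this step carry? The step drawn here, read from left to right, is an azide-tetrazole ring closure. N5-N6 is the one bond to be made, and no bond has to be broken as drawn. The reactant `C[Si](C)(C)Cc1cn[c:9]([N:4]=[N+:3]=[N-:6])[n:5]c1` is a pyrimidine, a six-membered ring with two nitrogens, N5 and an unlabelled one, both bonded to C9. C9 bears the azide chain through N4, and the chain runs on to N3, with its formal positive charge, and ends at N6, with its formal negative charge. The ring carbon opposite C9 bears a trimethylsilylmethyl group. N5-N6 joins the chain end to the ring nitrogen. In the product `C[Si](C)(C)Cc1cn[c:9]2[n:4][n:3][n:6][n:5]2c1`, a new five-membered tetrazole ring made of C9, N4, N3, N6 and N5 is fused to the pyrimidine ring along C9 and N5. N5 now bears three ring bonds, and the formal charges of the chain are gone. C9-N4, drawn single in the reactant, and N3-N6, drawn double there, are now bonds of the new ring.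

Counted from the reactant at its lowest located minimum: electronic energies, gas phase, geometries from B3LYP-D3(BJ)/def2-SVP throughout. From M06-2X/def2-TZVP to ωB97M-V/def2-TZVP this step's barrier goes from 27.4 kcal/mol to 23.8 kcal/mol: by -3.6 kcal/mol. Among the 430 steps of its class computed alike the median move is -3.4 kcal/mol; between -3.6 kcal/mol and -2.9 kcal/mol lie eight of ten: this step lies at the lower edge of that span. What to allow for on a next step of this class computed alike: 0.5 kcal/mol around the barrier at M06-2X/def2-TZVP with the class's median added, as in eight of ten or more of these steps. By themselves this step's two barriers differ by 3.6 kcal/mol; the sum with the median, 24.0 kcal/mol, is 0.2 kcal/mol off, within the allowance. This step belongs to the 430 steps counted.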